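`[N-:3]=[N+:2]=[O:1].C[Si](C)(C)[C:7]#[CH:6]`

Two bonds have to be made, O1-C7 and N3-C6, and none has to be broken, in the reaction `[N-:3]=[N+:2]=[O:1].C[Si](C)(C)[C:7]#[CH:6]>>C[Si](C)(C)[c:7]1[o:1][n:2][n:3][cH:6]1`. One partner is a chain of three atoms, `[N-:3]=[N+:2]=[O:1]`, with O1 at one end, N3 at the other and N2 in the middle. N2 carries the formal positive charge and N3 the formal negative charge. The other partner, `C[Si](C)(C)[C:7]#[CH:6]`, is an alkyne whose carbon C7 bears the trimethylsilyl group and whose carbon C6 bears hydrogen. So O1 goes to the carbon with the silicon group, and N3 goes to the carbon with the hydrogen. The product, `C[Si](C)(C)[c:7]1[o:1][n:2][n:3][cH:6]1`, holds a ring of five atoms, O1, N2, N3, C6 and C7, with the silicon group still on C7.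

As drawn, from left to right, this step is a 1,3-dipolar cycloaddition of nitrous oxide to an alkyne.

What is open now is the height of the path, the place of its transition state and the order in which the two new bonds change. For all of this, the setting, unless another is named: electronic energy, B3LYP-D3(BJ)/def2-SVP, the gas phase, with a barrier measured from the complex of the two partners. Here charges are IAO charges and bond orders are Wiberg bond orders in the IAO basis.

Take the two gaps that have to close, from O1 to C7 and from N3 to C6. 3% of the way along the stretch of the path in which the bonds change, the electronic energy at B3LYP-D3(BJ)/def2-SVP in the gas phase lies 15.6 kcal/mol above the complex of the two partners; O1-C7 measures 2.48 Å (bond order 0.06), N3-C6 measures 2.34 Å (0.09).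

Where does the transition state lie? The transition state lies at 33% of the stretch of the path in which the bonds change. And how high does it stand? The calculation gives a 25.7 kcal/mol barrier above the complex of the two partners, in electronic energy at B3LYP-D3(BJ)/def2-SVP in the gas phase. Beside that barrier stands a 30.4 kcal/mol barrier above the complex of the two partners, in electronic energy at ωB97M-V/def2-TZVP//B3LYP-D3(BJ)/def2-SVP in the gas phase.

How far have the two forming bonds come at that point? At the transition state the two forming bonds stand, on average, at 28% of their change in bond order; under 40% counts as early and over 60% as late, so it is early; the per cent of the stretch measures something else, the place on the way.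

Do N3-C6 and O1-C7 change together, or one after the other? Along the path N3-C6 changes before O1-C7. At which place on the stretch does each of them reach the middle of its change? N3-C6 reaches half of its change at 44% of the stretch of the path in which the bonds change, and O1-C7 reaches half of its change at 61% of that stretch. Along the path the bonds change in one stage.

Now turn again to the pair O1-C7 and N3-C6, the two new bonds of the ring. 73% of the way along the stretch of the path in which the bonds change, the electronic energy at B3LYP-D3(BJ)/def2-SVP in the gas phase lies 1.5 kcal/mol below the complex of the two partners; O1-C7 measures 1.82 Å (bond order 0.75), N3-C6 measures 1.47 Å (1.07).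

The point at 73% of that stretch is not the path's end: its energy stands 34.1 kcal/mol above the minimum at the product end of the path. The computed step shows a reaction energy of -35.6 kcal/mol between the minima at the two ends of the path, in electronic energy at B3LYP-D3(BJ)/def2-SVP in the gas phase.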